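In `C/[N:1]=[CH:8]\C.O[CH2:7][CH3:9]>>O[CH:7]=[CH2:9].C[NH:1][CH2:8]C`, an imine meets ethanol: one methyl group sits on N1, another on C8, and the hydroxyl group of ethanol sits on C7, next to the methyl carbon C9. In this step, as in every member of its class, a carbon-hydrogen bond forms, a hydrogen-nitrogen bond forms, two carbon-hydrogen bonds break, a carbon-carbon single bond becomes a double bond and a carbon-nitrogen double bond becomes a single bond; the members are steps that start from two molecules, all from a public data set and recomputed here. Membership goes by the changing bonds and by which of them share an atom, not by what else the molecules bear; the largest member has 9 non-hydrogen atoms.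

Which hydrogens move, and where to? The imine `C/[CH:8]=[N:1]\C` receives both from ethanol `[CH3:9][CH2:7]O`, one from each carbon. C7-H7 breaks and H7-C8 forms, which takes H7 from the hydroxyl-bearing carbon to the imine carbon. C9-H9 breaks and H9-N1 forms, which takes H9 from the methyl carbon to the imine nitrogen.

What happens to the bonds between the heavy atoms? C8-N1 drops to a single bond, and C7-C9 rises to a double bond.

What do the reacting atoms make at the saddle point? N1, C8, H7, C7, C9 and H9 form a ring of six atoms there.

What is new in the products? The enol `[CH2:9]=[CH:7]O` has its double bond between C7 and C9, with the hydroxyl group and one hydrogen on C7 and two hydrogens on C9. The amine `C[CH2:8][NH:1]C` has the former H9 on N1, and C8 now bears two hydrogens and a methyl group.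

Gas phase, electronic energies, barriers from the separated molecules; the geometries come from B3LYP-D3(BJ)/def2-SVP. This step's barrier is 42.2 kcal/mol at B3LYP-D3(BJ)/def2-SVP and 51.5 kcal/mol at ωB97M-V/def2-TZVP: it moves by +9.3 kcal/mol. That move has a median of +9.5 kcal/mol in its class (54 steps computed alike) and runs from +8.4 kcal/mol to +11.5 kcal/mol in eight of ten: this step lies inside that span. What carries over to a next step computed alike is the barrier at B3LYP-D3(BJ)/def2-SVP plus the class's median, with an allowance of 2.0 kcal/mol, as an estimate of the barrier at ωB97M-V/def2-TZVP: it held in eight of ten or more of these steps. On this step itself the barrier at B3LYP-D3(BJ)/def2-SVP lies 9.3 kcal/mol from the one at ωB97M-V/def2-TZVP; the median added brings it to 51.7 kcal/mol, 0.2 kcal/mol away: within the allowance. This step is one of the 54 steps counted.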